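Here is what the forecaster has in front of it on the board, and what we now have in front of us: `C/[CH:5]=[CH:1]/[CH:6]=[CH2:8].O=C1OCC[C:2]1=[CH2:4]>>C[C@@H:5]1[CH:1]=[CH:6][CH2:8][C@@:2]2(CCOC2=O)[CH2:4]1`. The forecaster thought at once that the two forming bonds should be quite unequal.

As drawn, from left to right, this step is a Diels-Alder reaction.

Partner A is `[CH2:8]=[CH:6]/[CH:1]=[CH:5]/C`, which bears C1, C5, C6 and C8, and partner B is `[CH2:4]=[C:2]1CCOC1=O`, which bears C2 and C4. Let us read the drawing with care. C8-C2 and C5-C4 form, and the product carries a new six-membered ring. C6-C1 rises to a double bond, and C1-C5, C8-C6 and C2-C4 each drop to a single bond. On the diene, C5 carries the methyl group and C8 is the unsubstituted end. On the lactone, C2 is joined to the carbonyl carbon and to a ring methylene, and C4 is a bare methylene outside the ring.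

Now we follow the forecaster's argument. The forecaster reasoned that C2 would be hard to approach because it would become a quaternary centre, and mistakenly pictured the lactone ring on both faces, though the ring lies roughly in the plane of the exocyclic double bond. It expected C4 to be the end that the diene reaches with ease. The forecaster concluded that the difficulty at C2 should decide the shape of the saddle point. It expected C5-C4 to be short there, and it expected C8-C2 to stay long.

For the barrier, the forecaster argued that two molecules joining in the gas phase would pay a heavy entropy cost. It reasoned that building the quaternary centre at C2 would add to that cost. It thought the methyl group on C5 would offer some electronic help. The forecaster judged the transition state central because one bond should be fairly well formed while the other should still be long.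

Now we turn to the calculation. It locates a saddle point with a single imaginary frequency of 448i cm-1, and the path has a single stage. The reacting atoms form a ring of six atoms, and the approach is endo.

We begin with the bond at C2. The optimised structure has C8-C2 measuring 2.43 Å at the transition state. The forecast of 2.50 Å for C8-C2 turned out 0.07 Å too long, which counts as a hit. At the methylene end we find C5-C4 measuring 2.12 Å. The forecast of 2.15 Å for C5-C4 turned out 0.03 Å too long, which counts as a hit. For scale, we write beside them C8-C2 measuring 1.57 Å at the product end of the path and C5-C4 measuring 1.54 Å.

Lengths alone leave us wanting a second yardstick, so let us define it: the bond orders are of Wiberg's kind, in the IAO basis and the charges are IAO charges, at B3LYP-D3(BJ)/def2-SVP. The two new bonds show a bond order of 0.27 for C8-C2 at the transition state and a bond order of 0.42 for C5-C4. Along the diene we have a bond order of 1.37 for C6-C1, a bond order of 1.55 for C8-C6 and a bond order of 1.43 for C1-C5. The exocyclic double bond shows a bond order of 1.45 for C2-C4. How far has each new bond come? C8-C2 has covered 28% of the way to its product bond order, and C5-C4 has covered 43% of the way to its product bond order. The two forming bonds have made 35% of their change in bond order on average. The blind forecast that the transition state would be central does not hold: the transition state is early.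

Next we ask what passes between the two molecules. Partner A has given up 0.11 e of charge at the transition state, and partner B has taken up 0.11 e of charge at the transition state. On the orbital side of the board we note the HOMO of partner A at -6.2 eV at B3LYP-D3(BJ)/def2-SVP and the LUMO of partner B at -1.5 eV at B3LYP-D3(BJ)/def2-SVP. The gap from the HOMO of partner B to the LUMO of partner A at B3LYP-D3(BJ)/def2-SVP, 6.7 eV, is larger than the gap from the HOMO of partner A to the LUMO of partner B at B3LYP-D3(BJ)/def2-SVP, 4.7 eV.

That leaves the energies. What follows is free energy (low modes after Grimme, 1 M) at M06-2X/def2-TZVP on geometries from B3LYP-D3(BJ)/def2-SVP in the gas phase, with each barrier counted from the separated molecules, wherever nothing else is named. Between the two ends of the step stands a -26.2 kcal/mol reaction energy in free energy (low modes after Grimme, 1 M) between the separate, relaxed molecules of the two sides at M06-2X/def2-TZVP//B3LYP-D3(BJ)/def2-SVP in the gas phase. How high is the climb to the saddle point? Keeping the structures of the saddle point and of the minima on both sides as B3LYP-D3(BJ)/def2-SVP gave them, the barrier in free energy (low modes after Grimme, 1 M) above the separated molecules in the gas phase is 25.8 kcal/mol at B3LYP-D3(BJ)/def2-SVP, 29.7 kcal/mol at B3LYP-D3(BJ)/def2-TZVP, 29.3 kcal/mol at M06-2X/6-311+G(d,p), 27.0 kcal/mol at PBE0-D3(BJ)/def2-TZVP and 31.3 kcal/mol at M06-2X/def2-TZVP. The blind forecast of 28.0 kcal/mol for the barrier in free energy (low modes after Grimme, 1 M) above the separated molecules at M06-2X/def2-TZVP//B3LYP-D3(BJ)/def2-SVP in the gas phase turned out 3.3 kcal/mol too low.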